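`COC(=O)c1ccc([C@@H:1]2[CH2:2][CH:8]=[N:5]2)cc1`

The aryl group on C1 is the one substituent at the reacting atoms of `COC(=O)c1ccc([C@@H:1]2[CH2:2][CH:8]=[N:5]2)cc1>>COC(=O)c1ccc(/[CH:1]=[N:5]\[CH:8]=[CH2:2])cc1`. It is a benzene ring with a methyl ester group at the para position, and C1 bears one hydrogen besides. C2 is a methylene group, C8 bears one hydrogen, and N5 is bonded to ring atoms alone.

As drawn, from left to right, this step is a four-electron ring opening of a 1-azetine.

How are these atoms joined in the reactant? C1 is bonded to C2 and to N5, and C2 is bonded to C8. C8 and N5 share the carbon-nitrogen double bond. The azetine ring counts four atoms: three carbons and one nitrogen. C1 and C8 stand opposite each other across this ring, as do C2 and N5. C1 is the stereocentre of `COC(=O)c1ccc([C@@H]2CC=N2)cc1`, with its configuration drawn.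

Which bond is lost? C1-C2 breaks, the ring bond between the aryl-bearing carbon and the methylene carbon. It is the one bond that breaks, and no bond forms between atoms that were unconnected. The remaining atoms stay linked in the order C1, N5, C8, C2.

What becomes of the other ring bonds? C2-C8 rises to a double bond. N5-C1 rises to a double bond. C8-N5 drops to a single bond.

Does anything change outside these four atoms? The benzene ring and the ester group stand unchanged on both sides. Every hydrogen also stays where it was: one on C1, one on C8, two on C2. Reactant and product are therefore isomers.

What is new in `[CH2:2]=[CH:8]/[N:5]=[CH:1]\c1ccc(C(=O)OC)cc1`? The azetine ring has gone, and an open chain stands in its place. The aryl group now sits on a carbon-nitrogen double bond, N5 carries a vinyl group, and C2 is the terminal methylene group of that vinyl group. C1 is now a doubly bonded carbon and is a stereocentre no more.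

In this class one molecule passes through the saddle point; level, geometries and harmonic frequencies: B3LYP-D3(BJ)/def2-SVP; an ideal gas, 298.15 K, 1 atm; barriers count from the reactant at its lowest located minimum.

A Gibbs free energy of activation adds to the electronic barrier the changes in zero-point energy, thermal enthalpy and, times minus the temperature, entropy.

A correction of -1.5 kcal/mol leads from 34.1 kcal/mol in electronic energy to 32.6 kcal/mol in free energy.

In the 329 reactions counted for this class the median correction is -1.6 kcal/mol, four in five from -2.4 kcal/mol to -1.1 kcal/mol; here it lies inside that range.

Among these reactions a correction of -1.6 kcal/mol brought the electronic barrier to the one in free energy, within a margin of 0.8 kcal/mol, in at least four cases in five.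

Here: 32.5 kcal/mol with the median correction, 32.6 kcal/mol by the calculation: 0.1 kcal/mol apart, inside the margin.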